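`C[C:6]1=[CH:9]C[CH:8]=[CH:4]1.FC(F)(F)[CH:2]=[O:5]`

Notes on one swap at C2. The ring partner is `C[C:6]1=[CH:9]C[CH:8]=[CH:4]1`. A methylene carbon links C9 and C8, the two ring carbons that take up the new bonds. C6 and C4 are the inner carbons of the diene, and C6 bears a methyl group, right next to C9. The other partner is an aldehyde with C2 as its carbonyl carbon and O5 as its oxygen: `[O:5]=[CH:2]C(F)(F)F` in one member, `C[CH:2]=[O:5]` in the other. The one thing that differs is the group on C2, trifluoromethyl or methyl, so the change sits directly on an atom that gains a bond. Two bonds form, C9-C2 and C8-O5. C2-O5 drops to a single bond, C9-C6 drops to a single bond, C4-C8 drops to a single bond, and C6-C4 rises to a double bond. In both members the reacting atoms form a ring of six atoms in an endo transition state.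

The forecaster reasoned that a carbon-oxygen double bond would make a poor partner unless something pulled charge out of it. It reasoned that the methyl group would feed charge toward C2 and leave the diene little to attack. The forecaster expected the trifluoromethyl group to pull hard on C2 through its three fluorines, and it thought that C2 would become far more electrophilic. The forecaster thought the methyl group on C6 would make the ring a better donor for the fluorinated aldehyde. The forecaster expected the trifluoromethyl member to have the lower barrier, and it guessed a definite size for the gap.

Energies now: energies are given in electronic energy at ωB97M-V/def2-TZVP//B3LYP-D3(BJ)/def2-SVP in the gas phase, unless something else is named, and a barrier is counted from the separated molecules. The blind forecast that the trifluoromethyl member would have the lower barrier holds: the barrier in electronic energy above the separated molecules at ωB97M-V/def2-TZVP//B3LYP-D3(BJ)/def2-SVP in the gas phase for the trifluoromethyl member, 8.4 kcal/mol, is lower than that for the methyl member, 20.4 kcal/mol. On the size of the gap, the barrier in electronic energy above the separated molecules at ωB97M-V/def2-TZVP//B3LYP-D3(BJ)/def2-SVP in the gas phase of the trifluoromethyl member lies 12.0 kcal/mol below that of the methyl member. The blind forecast of 5.0 kcal/mol for the gap by which the trifluoromethyl member would lie below the other, both barriers taken in electronic energy above the separated molecules at ωB97M-V/def2-TZVP//B3LYP-D3(BJ)/def2-SVP in the gas phase, came out 7.0 kcal/mol too small.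

Next, the two transition states. The bond orders are of Wiberg's kind, in the IAO basis and the charges are IAO charges, at B3LYP-D3(BJ)/def2-SVP. C2 carries the swapped group, and its new bond is C9-C2. The two members are about the same in the C9-C2 distance, the charge on C9, the charge on C8 and the charge on O5, all at the transition state. The other new bond is C8-O5, at the oxygen end. C8-O5 at the transition state of the methyl member, 2.07 Å, is shorter than that bond at the transition state of the trifluoromethyl member, 2.20 Å. Inside each member, at the transition state of the methyl member, C8-O5 is less advanced than C9-C2, and at the transition state of the trifluoromethyl member, C9-C2 is further along than C8-O5. The transition state is central in both members. Back on C2, the charge on C2 at the transition state of the methyl member, 0.16 e, is more positive than that at the transition state of the trifluoromethyl member, 0.11 e.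

The step ends at `CC1=C[C@H]2C[C@@H]1[C@@H](C(F)(F)F)O2` for the trifluoromethyl member and at `CC1=C[C@@H]2C[C@H]1[C@H](C)O2` for the methyl member. The reaction energy in electronic energy between the separate, relaxed molecules of the two sides at ωB97M-V/def2-TZVP//B3LYP-D3(BJ)/def2-SVP in the gas phase for the methyl member, -11.9 kcal/mol, is higher than that for the trifluoromethyl member, -21.7 kcal/mol.

Does the barrier go along with the C8-O5 distance at the transition state in this pair?

In this pair the lower barrier in electronic energy above the separated molecules at ωB97M-V/def2-TZVP//B3LYP-D3(BJ)/def2-SVP in the gas phase goes with the longer C8-O5 distance at the transition state.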